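I look at the drawing before anything else. The step is `FC(F)c1ccc[n:6][c:1]1[N:2]=[N+:3]=[N-:9]>>FC(F)c1ccc[n:6]2[n:9][n:3][n:2][c:1]12`. An azide group sits on C1, and C1 is bonded to the ring nitrogen N6. The ring carbon on the other side of C1 bears the difluoromethyl group. The step drawn here, read from left to right, is an azide-tetrazole ring closure.

Which bonds must change? I commit to this: N6-N9 forms, and nothing breaks. The terminal nitrogen N9 has to reach the ring nitrogen N6. The product carries a new five-membered ring fused to the six-membered one.

What should that cost? The azide should have to bend at N3 and its chain should swing into the plane of the ring, so the closure would need energy. The forecaster reasoned that the difluoromethyl group should make the lone pair of N6 less available, and that this should raise the barrier a little. It expected a further small cost from an azide pushed slightly out of plane by that group. The forecaster judged neither effect to be large. The forecaster expected the N6-N9 distance at the transition state to lie well short of a van der Waals contact and well above the final single bond.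

Now I go to the saddle point. By bond order is meant the Wiberg bond order in the IAO basis, by charge the IAO charge, at B3LYP-D3(BJ)/def2-SVP. The optimised structure has an N6-N9 distance of 1.98 Å at the transition state. The path then ends with an N6-N9 distance of 1.35 Å at the product end of the path. The blind forecast of 1.95 Å for N6-N9 at the transition state is 0.03 Å shorter than the calculated value and counts as a hit.

How far has each bond come? At this point I see N6-N9 with a bond order of 0.45, beside C1-N2 with a bond order of 1.19 and N3-N9 with a bond order of 2.10. N6-N9 has made 37% of its change in bond order. I place the saddle point on the path next: the transition state is early. I also note that the path runs in one stage.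

Now the height. Energies are given in electronic energy with zero-point energy at ωB97M-V/def2-TZVP//B3LYP-D3(BJ)/def2-SVP in the gas phase, unless something else is named, and a barrier is counted from the reactant at its lowest located minimum. The calculation arrives at a barrier in electronic energy with zero-point energy above the reactant at its lowest located minimum at ωB97M-V/def2-TZVP//B3LYP-D3(BJ)/def2-SVP in the gas phase that comes to 19.3 kcal/mol. The blind forecast of 22.0 kcal/mol for the barrier in electronic energy with zero-point energy above the reactant at its lowest located minimum at ωB97M-V/def2-TZVP//B3LYP-D3(BJ)/def2-SVP in the gas phase lies 2.7 kcal/mol over the calculated value.

Where does the step end? I finish with a reaction energy in electronic energy with zero-point energy between the separate, relaxed molecules of the two sides at ωB97M-V/def2-TZVP//B3LYP-D3(BJ)/def2-SVP in the gas phase that comes to -2.8 kcal/mol.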